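The bonds to be made and broken can be read from the labels of `COC(=O)[C:7]1=[C:1](C(C)=O)[O:3][C:2](=[O:4])[C:10]1=[O:6]>>COC(=O)[C:7]([C:1](C(C)=O)=[O:3])=[C:10]=[O:6].[C-:2]#[O+:4]`: O3-C2 and C2-C10 break, and no pair of atoms that stands apart in the reactant becomes bonded. As drawn, from left to right, this step is a loss of carbon monoxide from a furan-2,3-dione to an alpha-oxoketene.

What is the reactant? It is a ring of five atoms, running C1, O3, C2, C10, C7 and back to C1, with O3 as its one oxygen. C1 and C7 share the ring's carbon-carbon double bond. C2 and C10 are neighbouring carbonyl carbons, C2 bearing O4 and C10 bearing O6. Beyond the ring, C1 bears an acetyl group and C7 a methyl ester group, each joined through its carbonyl carbon.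

Which atoms depart? C2 is bonded to three atoms in the reactant, O3, C10 and O4, and two of those bonds are the ones that break. So C2 departs with O4 as carbon monoxide, `[C-:2]#[O+:4]`, drawn with a negative formal charge on C2 and a positive one on O4. C2-O4, a double bond in the reactant, is a triple bond in this product.

What becomes of the other atoms? They form an open chain, `COC(=O)[C:7](=[C:10]=[O:6])[C:1](=[O:3])C(C)=O`, with no ring in it. O3-C1 rises to a double bond, and O3 is now a ketone oxygen on C1. C10-C7 rises to a double bond, and C10 is now the ketene carbon, bearing O6 and C7 alone. C7-C1 drops to a single bond. The acetyl and methyl ester groups stand on C1 and C7 as in the reactant, and no hydrogen changes its place.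

On geometries from B3LYP-D3(BJ)/def2-SVP throughout: electronic energies in the gas phase, with barriers from the reactant at its lowest located minimum. 22.5 kcal/mol at B3LYP-D3(BJ)/def2-SVP, 22.6 kcal/mol at ωB97M-V/def2-TZVP: this step's barrier moves by +0.1 kcal/mol between the two. Eight of ten of the 219 steps of its class computed alike show a move between -2.4 kcal/mol and +0.3 kcal/mol, with a median of -0.5 kcal/mol: this step lies inside that span. A small median move, -0.5 kcal/mol: on a next step of this class computed alike allow for 1.9 kcal/mol around the barrier at B3LYP-D3(BJ)/def2-SVP with the median added: so near the sum came to the barrier at ωB97M-V/def2-TZVP in eight of ten or more of these steps. For this step too the sum came within the allowance: 22.0 kcal/mol, 0.6 kcal/mol from its barrier at ωB97M-V/def2-TZVP.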